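Which of the two new bonds gets going first when these two molecules meet, and how high is the pass between them? Here is the reaction on the board: `[CH:2]#[N+:9][CH2-:6].C[C@@H](Br)[CH:4]=[O:8]>>C[C@@H](Br)[C@H:4]1[CH:2]=[N:9][CH2:6][O:8]1`. As drawn, from left to right, this step is a 1,3-dipolar cycloaddition of a nitrile ylide to a carbonyl group. Before anything else, let us name the players: partner A is `[CH:2]#[N+:9][CH2-:6]`, which bears C2, C6 and N9, and partner B is `C[C@@H](Br)[CH:4]=[O:8]`, which bears C4 and O8.

Now read the drawing with me. What has to happen? C2-C4 forms and C6-O8 forms. C4-O8 drops to a single bond, and the carbon-nitrogen triple bond of partner A ends up as a double bond. Follow the new ring round and you pass C4, C2, N9, C6 and O8. The product `C[C@@H](Br)[C@H]1C=NCO1` carries a five-membered ring.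

What sits on the reacting atoms? C4 is the carbonyl carbon, and next to it stands a carbon with a bromine and a methyl group. C6 is the methylene end of partner A and carries the formal minus charge. N9 carries the formal plus, and C2 holds one hydrogen. That leaves you with open questions. Do the two new bonds grow at one pace? Which partner hands electrons to the other?

Go to the saddle point. How long are the forming bonds there? The optimised structure has C2-C4 at 2.08 Å and C6-O8 at 2.53 Å at the transition state. For scale, the path ends with C2-C4 at 1.52 Å at the product end of the path and C6-O8 at 1.43 Å. How far has each bond come? The bond orders are of Wiberg's kind, in the IAO basis and the charges are IAO charges, at B3LYP-D3(BJ)/def2-SVP. In the calculation, C2-C4 has covered 34% of the way to its product bond order at the transition state, while C6-O8 has covered 13% of the way to its product bond order. And the sequence? Along the path C2-C4 changes before C6-O8, and along the path the bonds change in one stage. Where does this point lie between reactant and product? On average the two forming bonds stand at 24% of their change in bond order at the transition state, and the saddle point is early.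

Which partner gives electrons at that point? Partner A has given up 0.29 e of charge at the transition state, and partner B has taken up 0.29 e of charge at the transition state. The frontier orbitals belong beside this: the gap from the HOMO of partner B to the LUMO of partner A at B3LYP-D3(BJ)/def2-SVP, 7.0 eV, is larger than the gap from the HOMO of partner A to the LUMO of partner B at B3LYP-D3(BJ)/def2-SVP, 4.1 eV.

How high is the pass, then? For this question, barriers are counted from the separated molecules; unless something else is named they are given in electronic energy, in the gas phase, at ωB97X-D/def2-SVP//B3LYP-D3(BJ)/def2-SVP. The saddle point comes out with a -2.4 kcal/mol barrier in electronic energy above the separated molecules at ωB97X-D/def2-SVP//B3LYP-D3(BJ)/def2-SVP in the gas phase. Beside it stands a 2.8 kcal/mol barrier in electronic energy above the complex of the two partners at ωB97X-D/def2-SVP//B3LYP-D3(BJ)/def2-SVP in the gas phase. Keep basis-set superposition in mind: with a double-zeta basis, partners that sit close use each other's basis functions, so the complex and the saddle point both come out a few kcal/mol too low relative to the separated molecules. The minus sign means that the saddle point lies below the separated molecules, which first bind to a complex 5.2 kcal/mol below them.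

What does it cost to bend each partner into shape? The electronic distortion energy of partner A at B3LYP-D3(BJ)/def2-SVP in the gas phase, 8.2 kcal/mol, and that of partner B, 9.1 kcal/mol, are about the same. What do you get back for that? The calculation finds an electronic interaction energy of -20.9 kcal/mol between the two distorted partners at the transition state at B3LYP-D3(BJ)/def2-SVP in the gas phase.

Where does the step end? It closes with a reaction energy in electronic energy between the separate, relaxed molecules of the two sides at ωB97X-D/def2-SVP//B3LYP-D3(BJ)/def2-SVP in the gas phase that comes to -64.1 kcal/mol.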